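`C[C:8](=[O:9])[N-:2][N+:7]#[C:5]c1cc(F)cc(F)c1`

The bond we have to make is C5-O9, and the whole change stands on the board as `C[C:8](=[O:9])[N-:2][N+:7]#[C:5]c1cc(F)cc(F)c1>>C[c:8]1[o:9][c:5](-c2cc(F)cc(F)c2)[n:7][n:2]1`. No bond drawn on the left has to break. On the left, C5-N7 is a triple bond, C8-O9 a double bond and N2-C8 a single bond, with the negative charge drawn on N2 and the positive charge on N7. The product on the right carries a five-membered ring, with a methyl group and a difluorophenyl group as its substituents.

As drawn, from left to right, this step is a ring closure of an N-acyl nitrile imine to a 1,3,4-oxadiazole.

What do we write down when someone asks for the barrier of this step? Which kind of energy do we quote, how far does the number move from one kind to the next, and from which starting point do we count?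

We need a convention to begin with: the level is ωB97M-V/def2-TZVP//B3LYP-D3(BJ)/def2-SVP in the gas phase and the energies are given in electronic energy, unless something else is named; a barrier is counted from the reactant at its lowest located minimum. On that footing the calculation gives a barrier in electronic energy above the reactant at its lowest located minimum at ωB97M-V/def2-TZVP//B3LYP-D3(BJ)/def2-SVP in the gas phase that comes to 4.3 kcal/mol.

Now we walk through the kinds of energy, one at a time. Zero-point energy comes in next, and our board then carries a barrier in electronic energy with zero-point energy above the reactant at its lowest located minimum at ωB97M-V/def2-TZVP//B3LYP-D3(BJ)/def2-SVP in the gas phase that comes to 4.0 kcal/mol. Going on to enthalpy, we write a barrier in enthalpy above the reactant at its lowest located minimum at ωB97M-V/def2-TZVP//B3LYP-D3(BJ)/def2-SVP in the gas phase that comes to 3.4 kcal/mol. Carrying the harmonic vibrations through to free energy, the calculation reports a barrier in free energy (harmonic, 1 atm) above the reactant at its lowest located minimum at ωB97M-V/def2-TZVP//B3LYP-D3(BJ)/def2-SVP in the gas phase that comes to 5.5 kcal/mol.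

The treatment of low modes after Grimme gives each vibration an entropy between that of a harmonic oscillator and that of a free rotor, closer to the rotor the softer the vibration, and it leaves zero-point energy and enthalpy harmonic. With that treatment we arrive at a barrier in free energy (low modes after Grimme, 1 atm) above the reactant at its lowest located minimum at ωB97M-V/def2-TZVP//B3LYP-D3(BJ)/def2-SVP in the gas phase that comes to 4.9 kcal/mol.

The remaining choice among the kinds of energy is the standard state. Taking the harmonic vibrations again, we note a barrier in free energy (harmonic, 1 M) above the reactant at its lowest located minimum at ωB97M-V/def2-TZVP//B3LYP-D3(BJ)/def2-SVP in the gas phase that comes to 5.5 kcal/mol. Returning to the low modes, we note a barrier in free energy (low modes after Grimme, 1 M) above the reactant at its lowest located minimum at ωB97M-V/def2-TZVP//B3LYP-D3(BJ)/def2-SVP in the gas phase that comes to 4.9 kcal/mol.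

One question remains: where does the count begin? Every number so far starts from the reactant at its lowest located minimum. The minimum at the reactant end of the path is a starting point of its own, and from there the calculation finds a barrier in electronic energy above the minimum at the reactant end of the path at ωB97M-V/def2-TZVP//B3LYP-D3(BJ)/def2-SVP in the gas phase that comes to 4.4 kcal/mol.

Where does the step lead? This step has a reaction energy of -34.2 kcal/mol in electronic energy between the minima at the two ends of the path at B3LYP-D3(BJ)/def2-SVP in the gas phase. It also has a reaction energy of -43.4 kcal/mol in electronic energy between the minima at the two ends of the path at ωB97M-V/def2-TZVP//B3LYP-D3(BJ)/def2-SVP in the gas phase.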